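`COCC[N+:5]([B-:9](F)(F)[CH2:2][CH:7]=[CH2:4])=[CH2:3]>>COCC[N:5]([B:9](F)F)[CH2:3][CH2:4][CH:7]=[CH2:2]`

`Fc1cccc(C[N+:5]([B-:9](F)(F)[CH2:2][CH:7]=[CH2:4])=[CH2:3])c1>>Fc1cccc(C[N:5]([B:9](F)F)[CH2:3][CH2:4][CH:7]=[CH2:2])c1`

The two reactions shown share their class: either one, taken from left to right as drawn, is a transfer of the allyl group from boron to the imine carbon within the adduct of an allylborane with an imine, over a ring of six, giving an aminoborane.

The single change between the two structures is the group on the methylene carbon bonded to N5: the methoxymethyl member carries a methoxymethyl group there, and the 3-fluorophenyl member carries a benzene ring with a fluorine atom meta to the ring carbon bonded to that methylene carbon. The left-hand side of each reaction is one molecule in which N5 is bonded to B9 and has a double bond to C3. N5 bears a formal positive charge and B9 a formal negative charge. B9 also holds two fluorine atoms and the allyl chain, which is bonded to B9 through C2 and has its double bond between C7 and the terminal carbon C4. The right-hand side is again one molecule, now with no formal charges. Its new bond is C4-C3, and C2-B9 is gone. N5-C3 drops to a single bond, C4-C7 drops to a single bond, and C7-C2 rises to a double bond. The chain on N5 now runs through C3, C4 and C7 to the terminal carbon C2, and B9 has three bonds, two to fluorine and one to N5. On both sides that methylene carbon stands between the changed group and N5, an atom whose bonds change.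

The four numbers rest on the structures optimised in the gas phase; what is compared throughout is the electronic reaction energy at B3LYP-D3(BJ)/def2-SVP; for both members the reaction energy is taken between the reactant and the product, each at its lowest located minimum, right-hand side less left-hand side; which member has the lower, that is the more negative, reaction energy is said only for differences above 1.0 kcal/mol. The methoxymethyl member's reaction energy in the gas phase amounts to -22.5 kcal/mol, the 3-fluorophenyl member's to -24.6 kcal/mol, so that the 3-fluorophenyl member lies 2.1 kcal/mol lower. For the reaction energy in a conductor-like polarizable continuum model of toluene the calculation returns -19.7 kcal/mol for the methoxymethyl member and -21.8 kcal/mol for the 3-fluorophenyl member; the two differ by 2.1 kcal/mol, with the 3-fluorophenyl member the lower. Subtracting the methoxymethyl member's reaction energy from the 3-fluorophenyl member's gives the energy of a formal exchange: the 3-fluorophenyl member's reaction forwards, the methoxymethyl member's backwards. On going from the gas phase to the conductor-like model of toluene the reaction energy of the methoxymethyl member shifts by +2.8 kcal/mol, the one of the 3-fluorophenyl member by +2.8 kcal/mol: the difference stays at -2.1 kcal/mol, the same to the tenth. Within the class (182 counted pairs from 134 reactions), the median shift of a reaction energy is 3.0 kcal/mol in size, the median change of a difference 0.3 kcal/mol; eight in ten differences change by 0.6 kcal/mol or less; ranking is possible in the gas phase for 102 pairs: in the conductor-like model of toluene the ranking comes out the same in 95, opposite in none, too close to call in 7; the pairs counted for the class include this pair. In the case of one more pair from this class, the difference in the conductor-like model of toluene can be put equal to the one in the gas phase, a rule that is off by 0.6 kcal/mol or less eight times out of ten; in 95 of the 102 ranked pairs the lower member stays the same; for a single reaction energy the median shift is 3.0 kcal/mol: at least twice a difference's 0.3 kcal/mol; whether the continuum model is right in itself, these counts do not say. The rule holds exactly here: the difference is the same to the tenth at both settings; the ranking is the same both times: the 3-fluorophenyl member lies lower in the gas phase and in the conductor-like model of toluene.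

How often such an estimate holds was counted on some computed cases of the class; for further cases it may hold less often.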